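`N#CCC1(CC#N)CC[C:2](=[O+:7][O-:5])CC1`

Two bonds to watch: C2-O5 forms and C2-O7 drops to a single bond, all in `N#CCC1(CC#N)CC[C:2](=[O+:7][O-:5])CC1>>N#CCC1(CC#N)CC[C:2]2(CC1)[O:7][O:5]2`. As drawn, from left to right, this step is a closure of a carbonyl oxide to a dioxirane. The reactant is a six-membered carbocycle in which C2, a ring carbon, is the carbon of the carbonyl oxide unit. C2 carries a double bond to O7, O7 carries the formal positive charge, and O5, bound to O7 by a single bond, carries the formal negative charge. O5 is the terminal oxygen, and C2 is the carbon it has to reach. Besides O7, C2 has two ring methylene neighbours and no hydrogen. The ring carbon across from C2, three bonds away on either side, is quaternary and bears two cyanomethyl groups. New in the product is a three-membered ring of C2, O7 and O5, spiro-joined to the carbocycle at C2. C2 now bears two oxygens and its two ring methylenes, and both oxygens are formally neutral. Geometries from B3LYP-D3(BJ)/def2-SVP; on them electronic energies in the gas phase, barriers from the reactant at its lowest located minimum. -2.3 kcal/mol: by so much this step's barrier moves from M06-2X/def2-TZVP, 21.8 kcal/mol, to ωB97M-V/def2-TZVP, 19.5 kcal/mol. The median move among 32 steps of its class computed alike is -2.5 kcal/mol; eight of ten are found in the span from -2.8 kcal/mol to -2.3 kcal/mol: this step lies at the upper edge of that span. What carries over to a next step computed alike is the barrier at M06-2X/def2-TZVP plus the class's median, with an allowance of 0.3 kcal/mol, as an estimate of the barrier at ωB97M-V/def2-TZVP: in the class itself that held for eight of ten or more of the steps. Taken as it is, this step's barrier at M06-2X/def2-TZVP misses the one at ωB97M-V/def2-TZVP by 2.3 kcal/mol; the sum with the median, 19.3 kcal/mol, is 0.2 kcal/mol off, within the allowance. None of the 32 steps counted is this step.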